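Two molecules enter this step, and the groups around their reacting atoms can be read off the drawn structures. In `CC[C:1](=[C:2]=[O:7])[C:10](C)=[O:8]`, C1 carries an ethyl group and is double-bonded to C2, the central carbon of the ketene unit, which bears O7. C1 is also single-bonded to C10, the carbonyl carbon of an acetyl group; C10 carries a methyl group and is double-bonded to O8. In `C[CH:5]=[O:4]`, acetaldehyde, C5 carries a hydrogen and a methyl group and is double-bonded to O4. With its atoms labelled, the reaction is `CC[C:1](=[C:2]=[O:7])[C:10](C)=[O:8].C[CH:5]=[O:4]>>CC[C:1]1=[C:10](C)[O:8][C@@H:5](C)[O:4][C:2]1=[O:7]`. As drawn, from left to right, this step is a [4+2] cycloaddition of an alpha-oxoketene with a carbonyl compound to a 1,3-dioxin-4-one.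

Two bonds form, each joining an atom of acetaldehyde to an atom of the oxoketene. O8-C5 links the acetyl oxygen to the aldehyde carbon, and C2-O4 links the central ketene carbon to the aldehyde oxygen. C5-O4 drops to a single bond, and so does O8-C10. Between these atoms, C10-C1 rises to a double bond and C1-C2 drops to a single bond. No bond to the ethyl group or to either methyl group changes. The product, `CC[C:1]1=[C:10](C)[O:8][C@@H:5](C)[O:4][C:2]1=[O:7]`, contains a new six-membered ring made up of C1, C10, O8, C5, O4 and C2. In that ring, C5 bears hydrogen and methyl between its two oxygens and is drawn with a defined configuration, while C2 is a carbonyl carbon bearing O7.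

Geometries from B3LYP-D3(BJ)/def2-SVP; on them electronic energies in the gas phase, barriers from the separated molecules. At B3LYP-D3(BJ)/def2-SVP this step's barrier is 2.1 kcal/mol, at ωB97M-V/def2-TZVP 6.3 kcal/mol: a move by +4.2 kcal/mol. The 70 steps of its class computed alike show +4.6 kcal/mol in the median for that change, eight of ten between +3.6 kcal/mol and +5.6 kcal/mol: this step lies inside that span. In eight of ten or more of these steps the class's median, added to the barrier at B3LYP-D3(BJ)/def2-SVP, gave the barrier at ωB97M-V/def2-TZVP to within 1.0 kcal/mol: on a next step of the class computed alike allow for that much. This step's own sum, 6.7 kcal/mol, misses its barrier at ωB97M-V/def2-TZVP by 0.4 kcal/mol: within the allowance; with nothing added the two barriers lie 4.2 kcal/mol apart; this step is one of the 70 steps counted.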